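`C=CC[N+:4](=[CH2:5])[O-:8].C/[CH:1]=[CH:2]/C(F)(F)F`

Start with the ring of reacting atoms at the saddle point: five atoms, C1, C2, C5, N4 and O8 of `C=CC[N+:4](=[CH2:5])[O-:8].C/[CH:1]=[CH:2]/C(F)(F)F>>C=CC[N:4]1[CH2:5][C@@H:2](C(F)(F)F)[C@H:1](C)[O:8]1`.

The step drawn here, read from left to right, is a 1,3-dipolar cycloaddition of a nitrone to an alkene.

The transition state is endo, with the methyl group as the reference group. The nitrone has an allyl group on N4. N4 carries the positive formal charge and a double bond to the methylene carbon C5, and O8, bonded to N4, carries the negative formal charge. The other molecule is a trans alkene with C1 and C2 as its double-bonded carbons: C1 bears a methyl group and one hydrogen, C2 a trifluoromethyl group and one hydrogen. Two bonds form: C5-C2 joins the methylene carbon to the carbon with the trifluoromethyl group, and O8-C1 joins the oxygen to the carbon with the methyl group. C5-N4 drops to a single bond, and C2-C1 drops to a single bond. The product is an isoxazolidine, a neutral five-membered ring with its nitrogen and oxygen adjacent. C1 and C2 are now stereocentres, each drawn with a defined configuration.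

The two barriers told here count from the separated molecules; in this class two molecules meet at the saddle point; all at B3LYP-D3(BJ)/def2-SVP, geometries and harmonic frequencies too, as ideal gases at 298.15 K and 1 atm each. To reach a free energy of activation the electronic barrier is corrected for zero-point energy, for thermal enthalpy and, through minus the temperature times its change, for entropy. In electronic energy the barrier is 6.0 kcal/mol, in free energy 21.1 kcal/mol: this step's correction comes to +15.1 kcal/mol. Taken alone the entropy term amounts to +14.2 kcal/mol; joining two freely moving molecules into one unit at the saddle point trades translation and rotation for vibration. 318 steps counted for the class: a median correction of +14.6 kcal/mol, four in five between +13.6 kcal/mol and +15.5 kcal/mol; this step's correction lies inside that range. With only the electronic barrier of a further step in hand: add 14.6 kcal/mol, keep 1.0 kcal/mol as margin; at least four of five counted steps lay inside. 6.0 kcal/mol plus 14.6 kcal/mol makes 20.6 kcal/mol; computed: 21.1 kcal/mol; the gap, 0.5 kcal/mol, lies inside the margin.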